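The forecaster could see the drawing of the step, the bonds that change, the level and the medium; it could see no computed energy, length or charge. The step is drawn as `CC[C:4]#[N+:6][S-:2].CS[CH:7]=[CH2:1]>>CC[C:4]1=[N:6][S:2][CH2:1][C@@H:7]1SC`. The step drawn here, read from left to right, is a 1,3-dipolar cycloaddition of a nitrile sulfide to an alkene. Partner A is `CC[C:4]#[N+:6][S-:2]`, which bears S2, C4 and N6, and partner B is `[CH2:1]=[CH:7]SC`, which bears C1 and C7.

Start with the drawing, the way one reads any new reaction scheme. The ethyl group sits on C4, the methylthio group sits on C7, and C1 is the plain methylene end of the alkene. Two bonds form, C4-C7 and S2-C1. The product is a five-membered ring. C4-N6 is a triple bond in partner A and a double bond in the product, and C7-C1 drops to a single bond.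

From these structures the forecaster reasoned that a nitrile sulfide was a high-energy, weakly bound dipole that would react readily. The forecaster thought the pairing drawn was a poorer match than the reverse one, since C1 would prefer the nitrile carbon. It thought the ethyl group on C4 would add a small resistance at the C4-C7 contact. From these points together the forecaster judged the barrier. For the geometry, the forecaster reasoned that sulfur was large and that its bond to carbon was long even in the product. S2-C1 should therefore be clearly longer than C4-C7 at the saddle point. The forecaster reasoned that so reactive a dipole should give a strongly exothermic step, and it expected an early transition state with both new bonds still far from their final lengths.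

Now to the calculation. Energies are given in electronic energy with zero-point energy at PBE0-D3(BJ)/def2-TZVP//B3LYP-D3(BJ)/def2-SVP in the gas phase, unless something else is named, and a barrier is counted from the separated molecules. The first thing a chemist wants from this step is the height of the climb. A first figure for it is a barrier of 5.1 kcal/mol in electronic energy above the separated molecules at B3LYP-D3(BJ)/def2-SVP in the gas phase. The figure to judge by is a barrier of 8.1 kcal/mol in electronic energy with zero-point energy above the separated molecules at PBE0-D3(BJ)/def2-TZVP//B3LYP-D3(BJ)/def2-SVP in the gas phase. The blind forecast of 14.0 kcal/mol for the barrier in electronic energy with zero-point energy above the separated molecules at PBE0-D3(BJ)/def2-TZVP//B3LYP-D3(BJ)/def2-SVP in the gas phase lies 5.9 kcal/mol over the calculated value.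

The next question is what the two partners pay to reach that geometry. Reshaping them takes energy: The electronic distortion energy of partner A at B3LYP-D3(BJ)/def2-SVP in the gas phase, 16.2 kcal/mol, is larger than that of partner B, 7.7 kcal/mol. Against that stands an electronic interaction energy of -18.9 kcal/mol between the two distorted partners at the transition state at B3LYP-D3(BJ)/def2-SVP in the gas phase.

Now the two contacts themselves. The optimised structure has C4-C7 at 2.22 Å at the transition state. The forecast of 2.25 Å for C4-C7 is 0.03 Å longer than the calculated value and counts as a hit. On the sulfur side the same structure has S2-C1 at 2.68 Å. The forecast of 2.55 Å for S2-C1 is 0.13 Å shorter than the calculated value and counts as a hit. For comparison, the path ends with C4-C7 at 1.52 Å at the product end of the path and S2-C1 at 1.85 Å.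

What remains is how far the bonding has come at the saddle point. Charges are IAO charges and bond orders are Wiberg bond orders in the IAO basis, at B3LYP-D3(BJ)/def2-SVP. The saddle point shows a C4-N6 bond order of 2.18 at the transition state and a C7-C1 bond order of 1.61. On sulfur the calculation has -0.16 e on S2 at the reactant end of the path and 0.00 e on S2 at the transition state. Along the path the bonds change in one stage. C4-C7 has covered 30% of the way to its product bond order at the transition state, and S2-C1 has covered 30% of the way to its product bond order. The blind forecast that the transition state would be early holds: the saddle point is early.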